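Let us put on the board what the forecaster could see, and what not. It had the two drawn structures, the list of bonds that change, the method and the medium. It had no energy, no distance and no frequency from the calculation.

The reactant is `C[C@H:6]1[CH2:8]C[C:3]1=[O:7]`, a four-membered ring with a ketone group in it and a methyl group on the neighbouring ring carbon C6. That carbon also carries H6. On one side C6 is joined to the carbonyl carbon C3, which bears O7; on the other side it is joined to the methylene carbon C8. The product as drawn is `C[C+:6]=[C:3]([O-:7])C[CH3:8]`, an open chain with a formal positive charge on C6 and a formal negative charge on O7. Written with labels, the step is `C[C@@H:6]1[C:3](=[O:7])C[CH2:8]1>>C[C+:6]=[C:3](C[CH3:8])[O-:7]`. Reading one side against the other, the ring bond C6-C8 breaks, C6-H6 breaks, and C8-H6 forms. The hydrogen therefore moves from one end of the opening ring bond to the other end.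

Now the reasoning from the structures alone. The forecaster reasoned that the product, with its separated charges and no surrounding medium to support them, should lie high above the neutral ketone. It thought the methyl group on C6 and the neighbouring C3 would help the positive centre only slightly. From such a high-lying product the forecaster inferred that the transition state should come late along the path. It pictured the ring bond as largely broken there, and it expected H6 to be closer to C8 than to C6. The forecaster argued that the hydrogen would have to bridge two carbons that are moving apart, and that this awkward arrangement would add to the cost. The barrier was therefore expected to be very large. The old bond to hydrogen should be clearly stretched at the saddle point, and the new one should already be short.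

We turn to the optimised saddle point, and we start with its geometry. Three of the named atoms, C6, H6 and C8, form a ring there, and the carbon-oxygen bond lies outside that ring. For the destination of the hydrogen we find a C8-H6 distance of 1.20 Å at the transition state, set against a C8-H6 distance of 1.10 Å at the product end of the path. On that length, the blind forecast of 1.30 Å for C8-H6 at the transition state came out 0.10 Å too long, which counts as a hit. The bond that H6 leaves starts from a C6-H6 distance of 1.11 Å at the reactant end of the path, and the saddle point has a C6-H6 distance of 1.45 Å at the transition state. The forecast of 1.50 Å for C6-H6 came out 0.05 Å too long, which counts as a hit. The ring bond itself goes from a C6-C8 distance of 1.56 Å at the reactant end of the path to a C6-C8 distance of 2.27 Å at the transition state.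

What moves at the top of the path? The structure has a single imaginary frequency of 457i cm-1, and within that mode C6-H6 makes up 71% of the stretching of the three forming and breaking bonds in the imaginary mode.

Next we ask how far the bonds have come, and for that we need one convention: by bond order is meant the Wiberg bond order in the IAO basis, by charge the IAO charge, at B3LYP-D3(BJ)/def2-SVP. With that fixed, C8-H6 has covered 66% of the way to its product bond order at the transition state, and C6-H6 has covered 67% of the way to its product bond order. For the ring bond, C6-C8 has covered 71% of the way to its product bond order. The carbonyl side of the molecule takes part as well, with a bond order of 1.22 for C6-C3 and a bond order of 1.70 for C3-O7. Over the whole set, on average the three forming and breaking bonds stand at 68% of their change in bond order. As for where the saddle point sits on the path, the blind forecast that the transition state would be late holds: this is a late transition state.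

That leaves the energies, and again we state a convention before any of them: unless something else is named, an energy here is an electronic energy at ωB97M-V/def2-TZVP on geometries from B3LYP-D3(BJ)/def2-SVP in the gas phase, and a barrier is counted from the minimum at the reactant end of the path. The open-chain product comes with a 64.8 kcal/mol reaction energy in electronic energy between the minima at the two ends of the path at ωB97M-V/def2-TZVP//B3LYP-D3(BJ)/def2-SVP in the gas phase. For the climb from the ring ketone to the saddle point the calculation gives a barrier in electronic energy above the minimum at the reactant end of the path at ωB97M-V/def2-TZVP//B3LYP-D3(BJ)/def2-SVP in the gas phase that comes to 71.7 kcal/mol. Against that height, the blind forecast of 78.0 kcal/mol for the barrier in electronic energy above the minimum at the reactant end of the path at ωB97M-V/def2-TZVP//B3LYP-D3(BJ)/def2-SVP in the gas phase came out 6.3 kcal/mol too high.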